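We have bonds to make and bonds to break in `C[CH:7]([CH:8]=O)[NH:3][C:4](C)(C)[CH3:9]>>C[C:4](C)=[CH2:9].C[CH2:7][NH:3][CH:8]=O`. C7-H9 and N3-C8 form; C9-H9, C4-N3 and C7-C8 break; and C4-C9 rises to a double bond. Let us trace that on the board. H9 starts on C9, one of the three methyl carbons of the tert-butyl group on N3, and it ends on C7. C8, the aldehyde carbon, starts on C7 and ends on N3. C4 parts from N3 and goes off with its three methyl carbons as a separate molecule, while the other product holds C7, N3 and C8 in one chain. At the saddle point, the reacting atoms form a ring of six atoms.

Now the questions for the board. How high is this saddle point? What do other levels give for it? How far does each of them stand from the level of the geometry?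

The saddle point and the minima on both sides were optimised at B3LYP-D3(BJ)/def2-SVP, and every other level here is a single point on those geometries. For the energies we settle one convention: the level is B3LYP-D3(BJ)/def2-SVP in the gas phase and the energies are given in electronic energy, unless something else is named; a barrier is counted from the minimum at the reactant end of the path. We begin with the climb itself, where the calculation finds a 61.2 kcal/mol barrier in electronic energy above the minimum at the reactant end of the path at B3LYP-D3(BJ)/def2-SVP in the gas phase. Next on our list comes a 69.4 kcal/mol barrier in electronic energy above the minimum at the reactant end of the path at M06-2X/def2-TZVP//B3LYP-D3(BJ)/def2-SVP in the gas phase. The remaining single point gives a 70.1 kcal/mol barrier in electronic energy above the minimum at the reactant end of the path at ωB97M-V/def2-TZVP//B3LYP-D3(BJ)/def2-SVP in the gas phase.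

Now the two ends of the path, taken in the same order. The step comes out with a reaction energy of -6.7 kcal/mol in electronic energy between the minima at the two ends of the path at B3LYP-D3(BJ)/def2-SVP in the gas phase. Next comes a reaction energy of -2.9 kcal/mol in electronic energy between the minima at the two ends of the path at M06-2X/def2-TZVP//B3LYP-D3(BJ)/def2-SVP in the gas phase, and then a reaction energy of -2.8 kcal/mol in electronic energy between the minima at the two ends of the path at ωB97M-V/def2-TZVP//B3LYP-D3(BJ)/def2-SVP in the gas phase.

Back to the saddle point, and to our last question, with the levels in the order we have been using. Going from B3LYP-D3(BJ)/def2-SVP to M06-2X/def2-TZVP//B3LYP-D3(BJ)/def2-SVP, in electronic energy in the gas phase, raises the barrier, counted from the minimum at the reactant end of the path, by 8.2 kcal/mol. Then, for the remaining level, going from B3LYP-D3(BJ)/def2-SVP to ωB97M-V/def2-TZVP//B3LYP-D3(BJ)/def2-SVP, in electronic energy in the gas phase, raises the barrier, counted from the minimum at the reactant end of the path, by 8.9 kcal/mol.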